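`N[C:9](O)=[O:8].O=[C:7](O)[NH2:5]`

The two reactants are copies of one molecule, `NC(=O)O`, and each carries an amino group, a hydroxyl group and a doubly bonded oxygen on a single carbon. In one copy the reacting atoms are the carbon C9 and its doubly bonded oxygen O8; C9 also bears an amino group and a hydroxyl group that stay as they are. In the other copy the reacting atoms are the carbon C7 and its amino nitrogen N5; C7 keeps its own doubly bonded oxygen and its hydroxyl group. The product, `N[C:9]([NH2:5])(O)[O:8][C:7](=O)O`, is one molecule. Comparing the drawings shows what has to change: C9-N5 forms, O8-C7 forms, C7-N5 breaks, and C9-O8 drops to a single bond. In the product C9 has four single bonds, to two amino groups, a hydroxyl group and O8, and O8 bridges C9 and C7. The four reacting atoms close a ring of four atoms at the transition state.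

Which of the two new bonds would one expect to be further developed at the saddle point? The forecaster reasoned that N5 is the best nucleophile on offer, although it thought the lone pair of N5 to be blunted by sharing with the neighbouring carbonyl group. The forecaster judged C9 to be only a moderate electrophile, since its amino and hydroxyl groups were thought to donate into it. In the forecaster's view O8 should be a weak nucleophile in the reactant and should become a better one only where C9 is pyramidal. The forecaster therefore expected the nitrogen attack to be the more developed of the two contacts, and it guessed distances for both new bonds to suit.

The geometry comes next. The calculation gives a saddle point with C9-N5 at 1.62 Å and O8-C7 at 1.80 Å and C7-N5 at 1.56 Å at the transition state. For the carbon-nitrogen contact, the forecast of 1.75 Å for C9-N5 came out 0.13 Å too long, which counts as a hit. For the carbon-oxygen contact, the forecast of 1.95 Å for O8-C7 came out 0.15 Å too long, which counts as a hit.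

Distances of unlike bonds are awkward to set side by side, and bond orders serve here; by bond order is meant the Wiberg bond order in the IAO basis, by charge the IAO charge, at B3LYP-D3(BJ)/def2-SVP on the data set's geometries. On how far each new bond has come: C9-N5 stands at 66% of its change in bond order at the transition state, and O8-C7 stands at 38% of its change in bond order. The breaking bond is the third to ask about: C7-N5 stands at 37% of its change in bond order. The carbonyl bond of the attacked partner shows a C9-O8 bond order of 1.14. On which new bond is further along: the blind forecast that C9-N5 would be further along than O8-C7 at the transition state holds: at the transition state, O8-C7 is less advanced than C9-N5. Over the ring, the three forming and breaking bonds have made 47% of their change in bond order on average at the transition state, and this is a central transition state. The calculation also gives a synchronicity of 0.80 at the transition state.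

How high should such a saddle point lie? The forecaster expected a high barrier, because it pictured a tight four-membered ring. The forecaster argued that both reactants would give up their conjugation, that the gas phase would offer no relief for charge separation, and that the product would itself be the less stable side.

For the energies, what follows is electronic energy at B3LYP-D3/TZVP in the gas phase wherever nothing else is named, with each barrier counted from the separate reactants, each as the data set optimised it on its own. The energies are the RGD1 data set's own, at B3LYP-D3/TZVP; the set assigned the saddle point to this reaction with a trained classifier and reports no path followed from it at a DFT level; bond orders and charges are ours, at B3LYP-D3(BJ)/def2-SVP on the data set's geometries. The calculation gives a barrier of 45.0 kcal/mol in electronic energy at B3LYP-D3/TZVP in the gas phase (above the separate reactants, each as the data set optimised it on its own). On this height, the blind forecast of 47.0 kcal/mol for the barrier in electronic energy at B3LYP-D3/TZVP in the gas phase (above the separate reactants, each as the data set optimised it on its own) came out 2.0 kcal/mol too high, which counts as a hit. The comparison of the two sides comes out as a reaction energy of 3.4 kcal/mol in electronic energy at B3LYP-D3/TZVP in the gas phase (between the molecules of the two sides, each as the data set optimised it on its own). For the way back the calculation gives a reverse barrier of 41.6 kcal/mol in electronic energy at B3LYP-D3/TZVP in the gas phase (above the product as the data set optimised it on its own). A second calculation, at the more reliable ωB97M-V/def2-TZVP//B3LYP-D3(BJ)/def2-SVP and with each molecule at its lowest located minimum, gives this step a forward barrier of 56.9 kcal/mol.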